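Before I look at any energy, I read the two partners. Here is the reaction as drawn: `C[Si](C)(C)[c:8]1o[cH:4][cH:6][cH:5]1.FC[CH:2]=[O:9]>>C[Si](C)(C)[C@@:8]12O[C@@H:4]([CH:6]=[CH:5]1)[C@@H:2](CF)[O:9]2`. The ring partner, `C[Si](C)(C)[c:8]1[cH:5][cH:6][cH:4]o1`, has a ring of five atoms, four carbons and one oxygen. C8 carries the trimethylsilyl group and sits next to the ring oxygen. C4, on the other side of that oxygen, carries a hydrogen. C5 and C6 lie between them, each with its own hydrogen. The other partner, `[O:9]=[CH:2]CF`, is an aldehyde: C2 carries a hydrogen and a fluoromethyl group, and O9 is its oxygen.

Comparing the two sides of the arrow, C4-C2 forms and C8-O9 forms. C2-O9 drops to a single bond. In the ring, C5-C8 drops to a single bond, C4-C6 drops to a single bond, and C6-C5 rises to a double bond. The reacting atoms form a ring of six atoms, and the transition state is endo. The step drawn here, read from left to right, is a hetero-Diels-Alder reaction of a diene with a heterodienophile.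

How high is the barrier for this step? From which point does one count it? And how much does the figure move when the method for the energy changes?

One convention for the figures: energies are given in electronic energy at ωB97M-V/def2-TZVP//B3LYP-D3(BJ)/def2-SVP in the gas phase and a barrier is counted from the separated molecules, unless something else is named. The calculation finds a 19.2 kcal/mol barrier above the separated molecules, in electronic energy at ωB97M-V/def2-TZVP//B3LYP-D3(BJ)/def2-SVP in the gas phase.

The two partners also meet in a complex, a minimum at the reactant end of the path. That minimum is a starting point of its own, and from there the same saddle point shows a 25.3 kcal/mol barrier above the complex of the two partners, in electronic energy at ωB97M-V/def2-TZVP//B3LYP-D3(BJ)/def2-SVP in the gas phase.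

How far apart do the two starting points lie? Counted from the complex of the two partners the barrier in electronic energy at B3LYP-D3(BJ)/def2-SVP in the gas phase is 9.1 kcal/mol higher than counted from the separated molecules. Keep basis-set superposition in mind: with a double-zeta basis, partners that sit close use each other's basis functions, so the complex and the saddle point both come out a few kcal/mol too low relative to the separated molecules.

Now leave the structures alone and change the method for the energy. Keeping the structures of the saddle point and of the minima on both sides as B3LYP-D3(BJ)/def2-SVP gave them, the barrier in electronic energy above the separated molecules in the gas phase is 16.6 kcal/mol at B3LYP-D3(BJ)/def2-SVP, 19.2 kcal/mol at M06-2X/6-311+G(d,p), 20.7 kcal/mol at ωB97X-D/6-311+G(d,p) and 19.2 kcal/mol at ωB97M-V/def2-TZVP. Taking one method at a time, from B3LYP-D3(BJ)/def2-SVP to M06-2X/6-311+G(d,p)//B3LYP-D3(BJ)/def2-SVP the barrier, counted from the separated molecules, rises by 2.6 kcal/mol; both barriers are in electronic energy in the gas phase. Next, from B3LYP-D3(BJ)/def2-SVP to ωB97X-D/6-311+G(d,p)//B3LYP-D3(BJ)/def2-SVP the barrier, counted from the separated molecules, rises by 4.1 kcal/mol; both barriers are in electronic energy in the gas phase.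

Where does the step lead? The path ends with a 15.6 kcal/mol reaction energy between the minima at the two ends of the path, in electronic energy at B3LYP-D3(BJ)/def2-SVP in the gas phase. The calculation also finds a 9.4 kcal/mol reaction energy between the minima at the two ends of the path, in electronic energy at ωB97M-V/def2-TZVP//B3LYP-D3(BJ)/def2-SVP in the gas phase.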